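In `CC(=O)[C:5](=O)[C:1](=[O:9])[NH:3]N` three carbonyl carbons stand in a row. The outer one at one end carries a methyl group; the middle one is C5; the third, C1, bears the oxygen O9 and is bonded to N3, a nitrogen with one hydrogen that carries a terminal amino group. C1 therefore sits between C5 and N3, and the products `[C-:1]#[O+:9]` and `CC(=O)[C:5](=O)[NH:3]N` show what becomes of it. C1 leaves with O9 as carbon monoxide, and the two neighbours it held apart are joined directly. In terms of bonds, C1-C5 breaks, N3-C1 breaks, and N3-C5 forms. At the saddle point the atoms C1, N3 and C5 make up a three-membered ring, while C1-O9 lies outside that ring.

The saddle point and the minima on both sides of it were optimised at B3LYP-D3(BJ)/def2-SVP; the remaining levels enter as single points on those structures. Two questions are open for this case. How high is the barrier for pushing C1 out of the chain? And how far does that number depend on the level at which it is evaluated?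

The convention comes before any number: the level is B3LYP-D3(BJ)/def2-SVP in the gas phase and the energies are given in electronic energy, unless something else is named; a barrier is counted from the minimum at the reactant end of the path. For the extrusion itself, the barrier in electronic energy above the minimum at the reactant end of the path in the gas phase, always with the saddle point and the minima on both sides as optimised at B3LYP-D3(BJ)/def2-SVP, comes to 54.9 kcal/mol at B3LYP-D3(BJ)/def2-SVP, 55.5 kcal/mol at B3LYP/def2-SVP and 53.6 kcal/mol at M06-2X/def2-TZVP.

The reaction energies form a separate set. The geometry's own level yields a reaction energy of -0.6 kcal/mol in electronic energy between the minima at the two ends of the path at B3LYP-D3(BJ)/def2-SVP in the gas phase. The first set of single points gives a reaction energy of -0.5 kcal/mol in electronic energy between the minima at the two ends of the path at B3LYP/def2-SVP//B3LYP-D3(BJ)/def2-SVP in the gas phase. The third level returns a reaction energy of -7.4 kcal/mol in electronic energy between the minima at the two ends of the path at M06-2X/def2-TZVP//B3LYP-D3(BJ)/def2-SVP in the gas phase.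

What remains is the shift of the barrier against the geometry's own level, taken in the same order. For the first single-point level, in electronic energy in the gas phase, the change from B3LYP-D3(BJ)/def2-SVP to B3LYP/def2-SVP//B3LYP-D3(BJ)/def2-SVP moves the barrier, counted from the minimum at the reactant end of the path, by 0.6 kcal/mol, which counts as about the same. For the second, in electronic energy in the gas phase, the change from B3LYP-D3(BJ)/def2-SVP to M06-2X/def2-TZVP//B3LYP-D3(BJ)/def2-SVP lowers the barrier, counted from the minimum at the reactant end of the path, by 1.4 kcal/mol.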